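The bonds to be made and broken are read from the atom labels of the reaction as drawn: `C/[N+:2]([O-:3])=[CH:7]/c1ccc(F)cc1.C/[CH:5]=[CH:1]/C=O>>C[N:2]1[O:3][C@@H:5](C)[C@H:1](C=O)[C@@H:7]1c1ccc(F)cc1`. As drawn, from left to right, this step is a 1,3-dipolar cycloaddition of a nitrone to an alkene. The nitrone `C/[N+:2]([O-:3])=[CH:7]/c1ccc(F)cc1` carries the chain C7, N2, O3. C7 bears one hydrogen and a phenyl ring with fluorine at its para position, N2 bears a methyl group and a formal positive charge, and O3 bears a formal negative charge and has one bond. The alkene `C/[CH:5]=[CH:1]/C=O` has its double bond between C1 and C5: C1 bears one hydrogen and a formyl group, and C5 bears one hydrogen and a methyl group. On the product side, C7-C1 forms and O3-C5 forms. C7-N2 drops to a single bond, and C1-C5 drops to a single bond. The two formal charges are gone. The product `C[N:2]1[O:3][C@@H:5](C)[C@H:1](C=O)[C@@H:7]1c1ccc(F)cc1` is one neutral molecule with a five-membered ring of one nitrogen, one oxygen and three carbons, running N2, O3, C5, C1, C7 and back to N2. In this ring the carbon with the methyl group is bonded to O3, the carbon with the fluorinated phenyl ring is bonded to N2, and the carbon with the formyl group stands between them. C5, C1 and C7 each have four single bonds in the product, one of them to hydrogen, and each is drawn with a defined configuration. The transition state of this step is exo, with the formyl group as the reference group, and s-trans. The geometries come from B3LYP-D3(BJ)/def2-SVP and stay the same at both levels; all energies are electronic energies in the gas phase; by reaction energy is meant the difference between the separate, relaxed molecules of the two sides. From B3LYP/def2-SVP to B3LYP-D3(BJ)/def2-SVP this step's reaction energy goes from -8.5 kcal/mol to -18.6 kcal/mol: the reaction energy shifts by -10.1 kcal/mol. For this class (482 counted steps), shifts run from -9.0 kcal/mol to -6.1 kcal/mol in eight cases of ten, with a median of -7.4 kcal/mol; this step, one of those counted, lies under that span. For a further step of this class, the reaction energy at B3LYP-D3(BJ)/def2-SVP is estimated as the one at B3LYP/def2-SVP less 7.4 kcal/mol; the margin is 1.6 kcal/mol (how far the span above reaches from its median); what the margin covers is the shift's spread among the counted steps, not the error of either level. On this step: -8.5 kcal/mol less 7.4 kcal/mol gives -15.9 kcal/mol; at B3LYP-D3(BJ)/def2-SVP the calculation gives -18.6 kcal/mol; 2.7 kcal/mol apart, outside the margin.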